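Which groups sit at the reacting atoms? The step as drawn is `[BH3-:1][NH3+:5].Brc1ccc(C[CH:4]=[O:8])cc1>>[BH2:1][NH2:5].Brc1ccc(C[CH2:4][OH:8])cc1`.

The step drawn here, read from left to right, is a transfer of two hydrogens from an amine borane to a carbonyl group.

What stands on the left? The amine borane `[BH3-:1][NH3+:5]` has a boron, B1, joined to a nitrogen, N5. B1 carries three hydrogens, H1 among them, and a formal negative charge; N5 carries three hydrogens, H5 among them, and a formal positive charge. The second molecule, `[O:8]=[CH:4]Cc1ccc(Br)cc1`, is an aldehyde. Its carbonyl carbon C4 is double-bonded to O8 and carries one hydrogen of its own. A methylene group stands next to C4 and links it to a benzene ring, and a bromine sits on the ring carbon opposite that link.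

What stands on the right? The first product, `[BH2:1][NH2:5]`, has two hydrogens on B1 and two on N5, and neither atom bears a formal charge. The second product, `[OH:8][CH2:4]Cc1ccc(Br)cc1`, is the primary alcohol of that aldehyde: C4 bears two hydrogens, and O8 with H5 is a hydroxyl group.

Which bonds are gone, and which are new? Two bonds break, B1-H1 and H5-N5. Two bonds form, H1-C4 and H5-O8. C4-O8 drops to a single bond.

The geometries, the harmonic frequencies and the energies all come from one level, B3LYP-D3(BJ)/def2-SVP in the gas phase; the class is one in which two molecules become two others; both reaction energies are differences between the separate, relaxed molecules of the two sides, product side less reactant side. This step's reaction energy is -24.0 kcal/mol in electronic energy and -22.0 kcal/mol with zero-point energy: a correction of +2.0 kcal/mol. The correction is a change in zero-point energy, the energy that every vibration keeps even at absolute zero: the product side's less the reactant side's. Leaving the class aside and counting all 2,071 computed steps in which two molecules become two others, none larger than 23 non-hydrogen atoms, around a median of +1.2 kcal/mol, four in five of the corrections lie from -0.2 kcal/mol to +1.8 kcal/mol; for a step whose class is not counted, that gives: electronic reaction energy plus 1.2 kcal/mol, margin 1.4 kcal/mol. A step run backwards has the opposite correction, though, so that estimate holds only for steps like those counted. In this class by itself 296 steps are counted: a median correction of +1.7 kcal/mol, with four in five from +1.1 kcal/mol to +2.2 kcal/mol; this step's own correction lies inside that range. The class's rule gives a further step's reaction energy with zero-point energy as its electronic reaction energy plus 1.7 kcal/mol, give or take 0.6 kcal/mol, that range's farthest reach from its median; neither margin says how accurate a reaction energy is at this level: each measures the spread of the correction. This step by the coarser rule: -22.8 kcal/mol, against -22.0 kcal/mol from the calculation, a gap of 0.8 kcal/mol, inside that rule's margin of 1.4 kcal/mol. The class's rule on this step: -24.0 kcal/mol plus 1.7 kcal/mol gives -22.3 kcal/mol, 0.3 kcal/mol from the computed -22.0 kcal/mol, inside the class's margin of 0.6 kcal/mol; on this step the class's rule is the closer of the two.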